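Which bonds have to be made and broken in this step, `CC[C:2]1=[CH:1][C:10](=[O:6])[C:3](=[O:7])[O:9]1>>CC[C:2]([CH:1]=[C:10]=[O:6])=[O:9].[C-:3]#[O+:7]`?

The step drawn here, read from left to right, is a loss of carbon monoxide from a furan-2,3-dione to an alpha-oxoketene.

Two bonds break, O9-C3 and C3-C10, and no pair of atoms that stands apart on the left becomes bonded on the right. The left side is one molecule, `CC[C:2]1=[CH:1][C:10](=[O:6])[C:3](=[O:7])[O:9]1`, a five-membered ring holding one oxygen atom and two carbonyl groups next to each other. The right side is two molecules: `CC[C:2](=[O:9])[CH:1]=[C:10]=[O:6]`, an open chain, and `[C-:3]#[O+:7]`, carbon monoxide. Both broken bonds end at C3, and in carbon monoxide C3 carries a formal negative charge and O7 a formal positive one. C3-O7, a double bond in the ring, rises to a triple bond there. O9-C2 rises to a double bond, and O9 becomes the oxygen of a ketone carbonyl. C1-C2 drops to a single bond, and C10-C1 rises to a double bond, which gives the ketene end of the chain, with C1, C10 and O6 in a row. The ethyl group sits on C2, and C1 carries one hydrogen.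

Everything here is at B3LYP-D3(BJ)/def2-SVP in the gas phase, the geometries and harmonic frequencies too; a reaction energy here is the product side's energy less the reactant side's, taken between the separate, relaxed molecules of the two sides; throughout this class one molecule becomes two. A correction of -4.7 kcal/mol leads from this step's reaction energy of 20.6 kcal/mol in electronic energy to 15.9 kcal/mol with zero-point energy. Zero-point energy is what vibrations hold even at absolute zero; one molecule ends as two, so some vibrations have turned into free motion, and the product side holds less zero-point energy. Class aside, over 8,144 computed steps in which one molecule becomes two, none larger than 24 non-hydrogen atoms, the middle one of the corrections is -3.8 kcal/mol; four in five stay between -5.0 kcal/mol and -2.4 kcal/mol; for a step whose class is not counted, that gives: electronic reaction energy less 3.8 kcal/mol, margin 1.4 kcal/mol. The 350 steps counted for this class have their median correction at -4.3 kcal/mol, and four in five of the corrections lie between -4.5 kcal/mol and -3.9 kcal/mol; the step told here stands under that range. The class's rule gives a further step's reaction energy with zero-point energy as its electronic reaction energy less 4.3 kcal/mol, give or take 0.4 kcal/mol, that range's farthest reach from its median; it is the correction's spread that the margin measures: how accurate the reaction energy is at this level is another matter. This step by the coarser rule: 16.8 kcal/mol, against 15.9 kcal/mol from the calculation, a gap of 0.9 kcal/mol, inside that rule's margin of 1.4 kcal/mol. The class's rule on this step: 20.6 kcal/mol less 4.3 kcal/mol gives 16.3 kcal/mol, 0.4 kcal/mol from the computed 15.9 kcal/mol, inside the class's margin of 0.4 kcal/mol; of the two the class's rule lands nearer; a step beyond the end of the class's range that lies nearer the median can still lie inside the class's margin, which is that range's longer side. This step's electronic reaction energy is better taken from ωB97M-V/def2-TZVP, which on the same geometries gives +13.5 kcal/mol.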